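`CS[c:2]1o[cH:7][cH:1][cH:8]1.CC(=O)OC[CH:5]=[O:4]`

Both reactions start from the furan `CS[c:2]1[cH:8][cH:1][cH:7]o1`. A methylthio group sits on C2, a ring carbon next to the ring oxygen, and C7, the other ring carbon next to that oxygen, carries a hydrogen. The partner is an aldehyde, with C5 as its carbonyl carbon and O4 as its carbonyl oxygen. In one member it is `CC(=O)OC[CH:5]=[O:4]`, with an acetoxymethyl group on C5; in the other it is `[O:4]=[CH:5]c1ccccc1Cl`, with a 2-chlorophenyl group on C5. The acetoxymethyl reaction is drawn as `CS[c:2]1o[cH:7][cH:1][cH:8]1.CC(=O)OC[CH:5]=[O:4]>>CS[C@:2]12O[C@H:7]([CH:1]=[CH:8]1)[O:4][C@@H:5]2COC(C)=O`. Two bonds form, C2-C5 and C7-O4. The group that varies therefore stands on an atom that gains a bond.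

What would one expect from this change? One would expect the matter to turn on how electrophilic and how accessible C5 is. The forecaster reasoned that the 2-chlorophenyl ring would give up part of its conjugation with the carbonyl on the way to the transition state. The ortho chlorine was thought to hem in C5 as well. The forecaster expected the ester oxygen of the acetoxymethyl group to make C5 more electrophilic by induction. That slender group would leave C5 open, with no conjugation to sacrifice. The forecaster concluded that the acetoxymethyl member would have the lower barrier, and it guessed how wide the gap would be.

The setting, unless another is named: electronic energy, ωB97M-V/def2-TZVP//B3LYP-D3(BJ)/def2-SVP, the gas phase, with a barrier measured from the separated molecules. On the ranking of the two members, the blind forecast that the acetoxymethyl member would have the lower barrier holds: the barrier in electronic energy above the separated molecules at ωB97M-V/def2-TZVP//B3LYP-D3(BJ)/def2-SVP in the gas phase for the 2-chlorophenyl member, 23.7 kcal/mol, is higher than that for the acetoxymethyl member, 20.9 kcal/mol. The blind forecast of 2.0 kcal/mol for the gap by which the acetoxymethyl member would lie below the other, both barriers taken in electronic energy above the separated molecules at ωB97M-V/def2-TZVP//B3LYP-D3(BJ)/def2-SVP in the gas phase, came out 0.8 kcal/mol too small, which counts as a hit.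

What does the change do to the barrier? In the calculation, the barrier in electronic energy above the separated molecules at ωB97M-V/def2-TZVP//B3LYP-D3(BJ)/def2-SVP in the gas phase of the acetoxymethyl member lies 2.8 kcal/mol below that of the 2-chlorophenyl member. For comparison, the barrier in electronic energy above the separated molecules at B3LYP-D3(BJ)/def2-SVP in the gas phase for the 2-chlorophenyl member, 21.9 kcal/mol, is higher than that for the acetoxymethyl member, 17.9 kcal/mol.

Now to the transition states. By bond order is meant the Wiberg bond order in the IAO basis, at B3LYP-D3(BJ)/def2-SVP. The varied group stands on C5, and the bond to ask about is C2-C5. For this bond, the share of its change in bond order that C2-C5 has made at the transition state of the acetoxymethyl member, 61%, is larger than that at the transition state of the 2-chlorophenyl member, 55%. The other new bond, C7-O4, joins the carbonyl oxygen to the furan ring. Here the share of its change in bond order that C7-O4 has made at the transition state of the acetoxymethyl member, 45%, is smaller than that at the transition state of the 2-chlorophenyl member, 55%. C2-C5 and C7-O4 are about equally far along at the transition state of the 2-chlorophenyl member.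

How do the two forming bonds stand as a pair? Averaged over both, the mean share of their change in bond order that the two forming bonds have made at the transition state of the 2-chlorophenyl member, 55%, and that at the transition state of the acetoxymethyl member, 53%, are about the same. As a measure of evenness, the synchronicity at the transition state of the acetoxymethyl member, 0.85, is smaller than that at the transition state of the 2-chlorophenyl member, 1.00. On the path as a whole, the transition state is central in both members.

Where does the step end? The products are the bridged bicycles `CS[C@]12C=C[C@H](O[C@@H]1COC(C)=O)O2` and `CS[C@@]12C=C[C@@H](O[C@H]1c1ccccc1Cl)O2`. Across the whole step, the reaction energy in electronic energy between the separate, relaxed molecules of the two sides at ωB97M-V/def2-TZVP//B3LYP-D3(BJ)/def2-SVP in the gas phase for the acetoxymethyl member, -1.4 kcal/mol, is lower than that for the 2-chlorophenyl member, 2.4 kcal/mol.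

Does the progress of C7-O4 at the transition state go with the barrier in this pair?

In this pair the lower barrier in electronic energy above the separated molecules at ωB97M-V/def2-TZVP//B3LYP-D3(BJ)/def2-SVP in the gas phase goes with the smaller share of its change in bond order that C7-O4 has made at the transition state.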